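`Br[C:6]#[N+:7][O-:9].CCN(C)[C:5]#[N:3]>>CCN(C)[c:5]1[o:9][n:7][c:6](Br)[n:3]1`

`C=C[C:6]#[N+:7][O-:9].CCN(C)[C:5]#[N:3]>>C=C[c:6]1[n:7][o:9][c:5](N(C)CC)[n:3]1`

The pair shown is made of two reactions of a single class: each time, from left to right as drawn, a 1,3-dipolar cycloaddition of a nitrile oxide to a cyano group.

Both the bromo member and the vinyl member take the same cyano compound on the left-hand side: its C5 is triple-bonded to N3 and carries an amino nitrogen with one ethyl and one methyl group. That amino group stays on C5 in both products. Each left-hand side also holds a nitrile oxide, a chain of C6, N7 and O9 with C6 triple-bonded to N7, a positive charge on N7 and a negative charge on O9. On the right-hand side of each reaction stands one molecule with a five-membered ring, running C5, O9, N7, C6, N3 and back to C5. Two bonds are new there: C6-N3 and O9-C5. The triple bonds C6-N7 and N3-C5 are gone, though each atom pair stays joined inside the ring, and the two formal charges are gone as well. The one change between the reactions is the group on C6. In the bromo member it is a bromine atom, in the vinyl member a vinyl group joined through its inner carbon. Either way the group sits directly on C6, an atom whose bonds change, on the nitrile oxide at the left and on the ring at the right, where C6 lies between N3 and N7.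

Right-hand side less left-hand side, taken between the separate, relaxed molecules of the two sides: that is either member's reaction energy; lower means further towards the negative; at 1.0 kcal/mol or less apart, two reaction energies are too close to call; the same structures, those optimised in the gas phase, are used in both media; only the medium changes; the reaction energies stay electronic and at B3LYP-D3(BJ)/def2-SVP. The bromo member's reaction energy in the gas phase amounts to -70.6 kcal/mol, the vinyl member's to -64.9 kcal/mol: the bromo member is lower in reaction energy by 5.7 kcal/mol. The bromo member has a reaction energy of -66.5 kcal/mol in a conductor-like polarizable continuum model of acetonitrile, the vinyl member one of -60.2 kcal/mol: a difference of 6.3 kcal/mol, and the bromo member lies lower. Run the vinyl member's reaction forwards and the bromo member's backwards, on paper: the energy of that exchange is the vinyl member's reaction energy less the bromo member's. From the gas phase to the conductor-like model of acetonitrile, +4.1 kcal/mol is the shift of the bromo member's reaction energy and +4.7 kcal/mol that of the vinyl member's; the difference between the two changes by 0.6 kcal/mol, from +5.7 kcal/mol to +6.3 kcal/mol. For 60 counted pairs from 45 reactions of the class, signs aside, the median is 3.8 kcal/mol for a reaction energy's shift and 0.8 kcal/mol for a difference's change, and 1.1 kcal/mol bounds the change in eight pairs out of ten; for the 39 pairs that can be ranked in the gas phase, the ranking in the conductor-like model of acetonitrile is the same in 35, reversed in none and too close to call in 4; the pairs counted for the class include this pair. In the case of one more pair from this class, no correction is applied: the difference in the gas phase is taken over in the conductor-like model of acetonitrile, and eight times out of ten that misses by 1.1 kcal/mol or less; the lower member stays the lower in 35 of 39 pairs that can be ranked; single reaction energies are shifted at least twice as much, 3.8 kcal/mol against 0.8 kcal/mol in the median; the 1.1 kcal/mol reflects how the differences scatter, not how accurate the continuum model is. Held against that rule, this pair's difference changes by 0.6 kcal/mol, within the rule's 1.1 kcal/mol; the bromo member stays the lower member, in the gas phase and in the conductor-like model of acetonitrile.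

How often such an estimate holds was counted on some computed cases of the class; for further cases it may hold less often.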